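At the reactant end of the path, before any bond has started to change, the two partners are intact molecules, and the whole step reads `CC(=O)[C:9](C)=[N+:4]=[N-:5].FC(F)(F)[C:8]#[CH:6]>>CC(=O)[C@:9]1(C)[N:4]=[N:5][CH:6]=[C:8]1C(F)(F)F`. The step drawn here, read from left to right, is a 1,3-dipolar cycloaddition of a diazo compound to an alkyne.

The diazo compound is `CC(=O)[C:9](C)=[N+:4]=[N-:5]`. Its three reacting atoms form a chain that runs from C9 through N4 to N5. C9 is drawn with a double bond to N4, N4 carries a formal positive charge, and N5, the terminal nitrogen, carries a formal negative charge. C9 has no hydrogen. It bears a methyl group and an acetyl group, and the carbonyl carbon of the acetyl group is joined directly to C9. The alkyne is `FC(F)(F)[C:8]#[CH:6]`. Its carbons C8 and C6 are joined by a triple bond. C6 is the terminal carbon and carries one hydrogen, while C8 bears the trifluoromethyl group, with three fluorine atoms on the carbon attached to C8.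

Two bonds form in this step, and none breaks. C9-C8 forms and joins the substituted carbon of the diazo compound to the substituted carbon of the alkyne. N5-C6 forms and joins the terminal nitrogen to the terminal carbon. C9-N4 drops to a single bond, and C8-C6 drops to a double bond. N4-N5 is drawn as a double bond on both sides of the arrow, and the product carries no formal charge on N4 or N5.

The product is `CC(=O)[C@:9]1(C)[N:4]=[N:5][CH:6]=[C:8]1C(F)(F)F`, a ring of five atoms. Going round it, C9 is bonded to N4, N4 to N5, N5 to C6, C6 to C8, and C8 back to C9. C9 still bears its methyl and acetyl groups, and with N4 and C8 it now holds four different groups, so it is drawn as a stereocentre. C6 still carries its hydrogen and C8 its trifluoromethyl group, so the ring carbon with the acetyl group stands directly beside the ring carbon with the trifluoromethyl group.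

In the calculation, the saddle point of the step has the reacting atoms C9, N4, N5, C6 and C8 in a ring of five atoms, and the carbonyl of the acetyl group lies s-trans to the reacting C9-N4 double bond.

Energies are electronic, at B3LYP-D3(BJ)/def2-SVP in the gas phase, counted from the complex of the two partners; how far a bond has come means the share made of its change in Wiberg bond order between the path's two ends. 15.7 kcal/mol up to the saddle point, -44.9 kcal/mol from end to end of the path. At the saddle point C9-C8 measures 2.30 Å (bond order 0.28) and N5-C6 measures 2.20 Å (bond order 0.30). At the saddle point the two forming bonds have come 27% of their way on the mean; its class, 233 steps computed alike, has a median of 27%, with eight of ten from 23% to 30%: this step lies inside that span. Of these steps the half with a reaction energy of -44.0 kcal/mol or under has its saddle points at a median of 25%, the other half at 28%: in this class the bonds have come less far at the saddle points of the more downhill steps; this step is of the more downhill half. Its class beside two others computed alike, in the order of their median reaction energies; each gives that median and the median of how far the bonds have come at the saddle points: this step's own class, 233 steps: -44.0 kcal/mol, 27%; 54 steps of the kind a ring closure of an alpha-diazoimine to a 1,2,3-triazole: -22.4 kcal/mol, 20%; 32 steps of the kind a [2+2] cycloreversion of a cyclobutanone to a ketene and an alkene: +22.7 kcal/mol, 52%. Within 4 points of the median of this step's class: there lie eight of ten or more of its steps, and so much a next step of the class has to allow for; less far the more downhill that next step is.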